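The bonds to be made and the double bonds to be reduced carry atom labels in the reaction `C[CH:9]=[C:6]=O.C/[CH:8]=[N:7]\N>>C[C@@H:9]1[C:6](=O)[N:7](N)[C@@H:8]1C`. The steps classed with this one are steps that start from two molecules, taken from a public data set and computed anew; they share one pattern of bonds with it: a carbon-carbon bond forms, a carbon-nitrogen bond forms, a carbon-carbon double bond becomes a single bond and a carbon-nitrogen double bond becomes a single bond. The class takes in which changing bonds share an atom and leaves out all else in a structure; in size the members go up to 10 non-hydrogen atoms. One molecule, `C[CH:9]=[C:6]=O`, is methylketene: C9 bears a methyl group and a hydrogen and is doubly bonded to C6, the central carbon of the cumulated chain, which also carries a doubly bonded oxygen. The other molecule, `C/[CH:8]=[N:7]\N`, is the hydrazone of acetaldehyde: C8 bears a methyl group and a hydrogen and is doubly bonded to N7, and N7 carries an amino group. Two bonds form, each joining one molecule to the other: C8-C9 links the hydrazone carbon to the methyl-bearing end of the ketene, and N7-C6 links the hydrazone nitrogen to the central ketene carbon. In the same step C9-C6 drops to a single bond and C8-N7 drops to a single bond. The new ring in `C[C@@H:9]1[C:6](=O)[N:7](N)[C@@H:8]1C` is a four-membered beta-lactam: C6 is now its carbonyl carbon, N7 its amide nitrogen with the amino group attached, and C8 and C9 are neighbouring stereocentres, each with a methyl group and a hydrogen. Electronic energies in the gas phase, barriers from the separated molecules; both levels on geometries from B3LYP-D3(BJ)/def2-SVP. From B3LYP-D3(BJ)/def2-SVP to ωB97M-V/def2-TZVP this step's barrier goes from 23.2 kcal/mol to 27.7 kcal/mol: by +4.5 kcal/mol. Among the 85 steps of its class computed alike the median move is +2.7 kcal/mol; between +1.2 kcal/mol and +4.6 kcal/mol lie eight of ten: this step lies inside that span. An estimate for a next step of the class computed alike: its barrier at B3LYP-D3(BJ)/def2-SVP and the class's median on top, 1.9 kcal/mol either way, for the barrier at ωB97M-V/def2-TZVP; eight of ten or more of the counted steps bear that out. Left as it stands, this step's 23.2 kcal/mol at B3LYP-D3(BJ)/def2-SVP lies 4.5 kcal/mol from its barrier at ωB97M-V/def2-TZVP; the class's median added gives a sum of 25.9 kcal/mol, 1.8 kcal/mol away: within the allowance. This step belongs to the 85 steps counted.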